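In `C[C@H]1[NH:6][C@H:8]1[C@H]1CO1>>C[C@H]1[NH2+:6][C-:8]1[C@H]1CO1` two bonds change. C8-H8 breaks and N6-H8 forms. Which other reactions change the same two bonds, and what do their barriers tell a chemist who has only the drawings in hand?

Start with the drawings. The reactant `C[C@H]1[NH:6][C@H:8]1[C@H]1CO1` holds a three-membered ring of one nitrogen and two carbons. One ring carbon bears a methyl group. The other ring carbon is C8, and it bears H8 and an epoxide ring. N6 is the ring nitrogen, directly bonded to C8, and it already has one hydrogen of its own. In the product `C[C@H]1[NH2+:6][C-:8]1[C@H]1CO1` the hydrogen H8 has moved from C8 to the neighbouring N6. The nitrogen now bears two hydrogens and a formal positive charge, and C8 is left with a formal negative charge. Both small rings, the methyl group and the epoxide stay as drawn. The hydrogen hops between two atoms that are bonded to one another, so the reacting atoms N6, C8 and H8 form a ring of three atoms at the transition state.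

What makes a set of reactions one class with this one?

The class is defined by the bonds that form and break (N6-H8 forms, and C8-H8 breaks), by one reactant molecule and by the data set of Grambow, Pattanaik and Green, computed anew at B3LYP-D3(BJ)/def2-SVP; nothing else is shared by rule. The numbers of the class are counted over 52 of the reactions of this class from the data set of Grambow, Pattanaik and Green that we have computed anew, drawn by lot, each with a path of our own that joins its two ends.

Before I lean on such a card, I want the ground rules for its energies: unless something else is named, an energy here is an electronic energy at ωB97M-V/def2-TZVP on geometries from B3LYP-D3(BJ)/def2-SVP in the gas phase, and a barrier is counted from the minimum at the reactant end of the path. How close does the card come when it is tried on its own members? The test yields a mean absolute error of 8.9 kcal/mol for the card's own estimate of the barrier in electronic energy (the median of the other members), each member left out in turn.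

Now the anchor itself. Over these reactions the count gives a median barrier of the class of 75.6 kcal/mol in electronic energy above the minimum at the reactant end of the path. Beside it stands a median reaction energy of the class of 51.0 kcal/mol in electronic energy. These two numbers describe the set; they are not this reaction's own energies.

What does the card say for the case in hand, and how did that turn out? Here the class card's estimate of 75.8 kcal/mol for the barrier in electronic energy above the minimum at the reactant end of the path at ωB97M-V/def2-TZVP//B3LYP-D3(BJ)/def2-SVP in the gas phase, made without this reaction, came out 10.9 kcal/mol too high.

For the hydrogen shift itself the calculation finds a barrier of 64.9 kcal/mol in electronic energy above the minimum at the reactant end of the path at ωB97M-V/def2-TZVP//B3LYP-D3(BJ)/def2-SVP in the gas phase. How does the charge-separated product stand against the reactant? The path ends with a reaction energy of 45.0 kcal/mol in electronic energy between the minima at the two ends of the path at ωB97M-V/def2-TZVP//B3LYP-D3(BJ)/def2-SVP in the gas phase.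

The lengths remain. How long are the two changing bonds at the saddle points of the set? For the forming bond the card has a median N6-H8 length of 1.18 Å at the transition states of the class and a 10th-percentile N6-H8 length of 1.12 Å. For the breaking bond it has a median C8-H8 length of 1.39 Å and a 90th-percentile C8-H8 length of 1.57 Å.

Carried over to this reaction, the class card's estimate of 1.18 Å for N6-H8 at the transition state, made without this reaction, came out 0.01 Å too short. Likewise, the class card's estimate of 1.39 Å for C8-H8 at the transition state, made without this reaction, came out 0.02 Å too long. The optimised saddle point of this reaction has lengths of 1.19 Å for N6-H8 and 1.37 Å for C8-H8 at the transition state.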